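Which bonds have to be made and broken in `C[Si](C)(C)[C:3]1=[C:6](C#N)[C@H:8]2O[C@@H:9]1[CH:2]=[CH:5]2>>C[Si](C)(C)[c:3]1[c:6](C#N)[cH:8]o[cH:9]1.[CH:5]#[CH:2]`? As drawn, from left to right, this step is a retro-Diels-Alder loss of an alkyne from a 7-oxanorbornadiene to a furan. You start on the left with one molecule, `C[Si](C)(C)[C:3]1=[C:6](C#N)[C@@H:8]2[CH:5]=[CH:2][C@H:9]1O2`. Read its labels: a six-membered carbon ring runs through C8, C6, C3, C9, C2 and C5, and one oxygen bridges C8 and C9. What stands on the right? Two molecules: the furan `C[Si](C)(C)[c:3]1[cH:9]o[cH:8][c:6]1C#N` and ethyne, `[CH:5]#[CH:2]`. The five-membered ring of the furan holds C3, C6, C8, C9 and that oxygen, while ethyne consists of C5 and C2 with their hydrogens. Now the bonds. C8-C5 and C9-C2 break. Which bonds are new? No two atoms that start apart end up bonded: every bond on the product side joins a pair of atoms already bonded in the reactant. The changes there are changes of order. C2-C5 rises to a triple bond. Write the furan with alternating bonds, and you see C8-C6 and C3-C9 each rise to a double bond, while C6-C3 drops to a single bond. What sits at these atoms? C3 carries the trimethylsilyl group, and C6 carries the cyano group. C8, C9, C2 and C5 each carry one hydrogen.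

The comparison is of electronic energies in the gas phase; each reaction energy is taken between the separate, relaxed molecules of the two sides; only the level of the energy changes: the geometries are those of B3LYP-D3(BJ)/def2-SVP. This step's reaction energy is 15.4 kcal/mol at B3LYP-D3(BJ)/def2-SVP and 11.1 kcal/mol at B3LYP-D3(BJ)/def2-TZVP: a shift of -4.3 kcal/mol. Over 242 counted steps of this class, the median shift is -4.5 kcal/mol, with eight of ten between -6.1 kcal/mol and -3.8 kcal/mol; this step is among those counted and lies inside that span. With a further step of this class in hand, the reaction energy at B3LYP-D3(BJ)/def2-TZVP is estimated as the one at B3LYP-D3(BJ)/def2-SVP less 4.5 kcal/mol, with a margin of 1.6 kcal/mol (how far the span above reaches from its median); that margin is on the change of level alone. This step by the rule: 15.4 kcal/mol less 4.5 kcal/mol comes to 10.9 kcal/mol, against 11.1 kcal/mol at B3LYP-D3(BJ)/def2-TZVP, a gap of 0.2 kcal/mol, inside the margin.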